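The forecaster thought of a diene and an aldehyde carbonyl the moment it saw the structures. I write the step out before anything else: `CS/[CH:7]=[CH:9]/[CH:1]=[CH2:3].c1coc(C[CH:8]=[O:5])c1>>CS[C@H:7]1[CH:9]=[CH:1][CH2:3][O:5][C@@H:8]1Cc1ccco1`. The step drawn here, read from left to right, is a hetero-Diels-Alder reaction of a diene with a heterodienophile. Partner A is `[CH2:3]=[CH:1]/[CH:9]=[CH:7]/SC`, which bears C1, C3, C7 and C9, and partner B is `[O:5]=[CH:8]Cc1ccco1`, which bears O5 and C8.

I read the drawing one atom at a time. C7 carries the methylthio group. C7 is joined to C9, C9 to C1, and C1 to C3. C3 is a bare methylene end. In partner B, C8 is the aldehyde carbon and O5 is its oxygen. A methylene links C8 to the furan ring, and no bond of that ring changes in the drawing. Two bonds form: C7-C8 and C3-O5. So a six-membered ring closes through O5, C8, C7, C9, C1 and C3. In the drawn product C9-C1 rises to a double bond. C7-C9 drops to a single bond. C1-C3 drops to a single bond. C8-O5 drops to a single bond. That much I commit to from the drawing alone. So far I have only read atoms and connections.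

What would somebody make of this with no calculation at hand? The forecaster argued that C7 should pair with the electrophilic carbonyl carbon C8, which matches the drawing but is probably mistaken as a polarity argument, since the methylthio group makes C3 the diene's more nucleophilic end. It reasoned that this carbon-carbon bond should be the more advanced one at the transition state. The forecaster judged O5 to be a poor partner for the unsubstituted end C3. It expected the carbon-oxygen bond to form later and to be much longer. The forecaster pictured an asynchronous transition state. It expected that transition state to be central overall. The forecaster thought the methylthio group would stabilise positive character developing at C9 and lower the barrier, but its premise is probably mistaken: the sulfur's π donation stabilises positive charge at C7, not at C9. It reasoned that the aldehyde had no acid and no electron-withdrawing group to activate it. The forecaster inferred its barrier from those two points.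

Now I go to the calculation. I have three things to settle: how long the new bonds are at the saddle point, how far they have come, and how high the climb is. I take them in that order.

This is the exo path, and its saddle point has a single imaginary frequency of 555i cm-1. I start with the carbon-carbon bond. The optimised structure has C7-C8 measuring 2.12 Å at the transition state. The forecast of 2.05 Å for C7-C8 was 0.07 Å too short, which counts as a hit. The finished ring has C7-C8 measuring 1.55 Å at the product end of the path.

Now the carbon-oxygen bond. In the same saddle point I find C3-O5 measuring 1.94 Å at the transition state. The forecast of 2.40 Å for C3-O5 was 0.46 Å too long. Then comes C3-O5 measuring 1.42 Å at the product end of the path.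

How far has each bond come? For that I need a scale, and the bond orders are of Wiberg's kind, in the IAO basis and the charges are IAO charges, at B3LYP-D3(BJ)/def2-SVP. The bond order of C7-C8 at the transition state, 0.43, and that of C3-O5, 0.42, are about the same. The two forming bonds have made 44% of their change in bond order on average at the transition state. The blind forecast that the transition state would be central holds: this is a central transition state. C7-C8 and C3-O5 are about equally far along at the transition state. Along the path C7-C8 and C3-O5 change together, and along the path the bonds change in one stage. Of the stretching of the two forming bonds in the imaginary mode, C7-C8 makes up 52%. The forecast of an asynchronous transition state, with the carbon-oxygen bond forming later, does not hold.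

The bonds of the old skeleton have moved as well. Along the chain of partner A the saddle point has a bond order of 1.37 for C7-C9 at the transition state, a bond order of 1.46 for C9-C1 and a bond order of 1.41 for C1-C3. The carbonyl of partner B stands at a bond order of 1.43 for C8-O5.

Which way does charge run between the two molecules? I look at the frontier orbitals. The gap from the HOMO of partner A to the LUMO of partner B at B3LYP-D3(BJ)/def2-SVP, 4.6 eV, is smaller than the gap from the HOMO of partner B to the LUMO of partner A at B3LYP-D3(BJ)/def2-SVP, 5.3 eV. Partner A has given up 0.19 e of charge at the transition state, and partner B has taken up 0.19 e of charge at the transition state.

Now I can ask what all this costs. Unless something else is named, an energy here is an electronic energy at ωB97X-D/def2-TZVP on geometries from B3LYP-D3(BJ)/def2-SVP in the gas phase and a barrier is counted from the separated molecules. Deforming the two molecules comes at a price, and the electronic distortion energy of partner A at B3LYP-D3(BJ)/def2-SVP in the gas phase, 27.0 kcal/mol, is larger than that of partner B, 15.0 kcal/mol. Against that price stands an electronic interaction energy of -23.0 kcal/mol between the two distorted partners at the transition state at B3LYP-D3(BJ)/def2-SVP in the gas phase. The whole step comes out at a reaction energy of -24.7 kcal/mol at ωB97X-D/def2-TZVP//B3LYP-D3(BJ)/def2-SVP in the gas phase, in electronic energy, between the separate, relaxed molecules of the two sides.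

For the climb itself I have two figures. The first is an 18.9 kcal/mol barrier at B3LYP-D3(BJ)/def2-SVP in the gas phase, in electronic energy, above the separated molecules. The second, the one I commit to, is a 27.3 kcal/mol barrier at ωB97X-D/def2-TZVP//B3LYP-D3(BJ)/def2-SVP in the gas phase, in electronic energy, above the separated molecules. The blind forecast of 23.0 kcal/mol for the barrier in electronic energy above the separated molecules at ωB97X-D/def2-TZVP//B3LYP-D3(BJ)/def2-SVP in the gas phase was 4.3 kcal/mol too low.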